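Two bonds have to be made in `C/[N:7]=[N+:8](\C)[N-:9]C(=O)C(F)(F)F.FC(F)(F)[C:2]#[CH:5]>>C[N:7]1[N:8](C)[N:9](C(=O)C(F)(F)F)[CH:5]=[C:2]1C(F)(F)F`: N7-C2 and N9-C5. As drawn, from left to right, this step is a 1,3-dipolar cycloaddition of an azimine to an alkyne. The N7-N8 double bond drops to a single bond, and the C2-C5 triple bond becomes a double bond. N7 and N8 each carry a methyl group, N9 carries the trifluoroacetyl group, C2 carries the trifluoromethyl group and C5 carries a hydrogen. The new bonds tie N7 and N9 to the two alkyne carbons, so a ring of five atoms closes: N7, N8, N9, C5 and C2.

How high is the barrier of this step? What becomes of that number when the kind of energy changes, and what becomes of it when the count starts from another point?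

Throughout, the level is ωB97M-V/def2-TZVP//B3LYP-D3(BJ)/def2-SVP in the gas phase and the energies are given in electronic energy, unless something else is named; a barrier is counted from the separated molecules. On this footing the step has a barrier in electronic energy above the separated molecules at ωB97M-V/def2-TZVP//B3LYP-D3(BJ)/def2-SVP in the gas phase that comes to 7.9 kcal/mol. Next comes a barrier in electronic energy with zero-point energy above the separated molecules at ωB97M-V/def2-TZVP//B3LYP-D3(BJ)/def2-SVP in the gas phase that comes to 8.9 kcal/mol. Enthalpy is the following kind of energy, and the step has a barrier in enthalpy above the separated molecules at ωB97M-V/def2-TZVP//B3LYP-D3(BJ)/def2-SVP in the gas phase that comes to 8.4 kcal/mol. Free energy comes after it, with a barrier in free energy (harmonic, 1 atm) above the separated molecules at ωB97M-V/def2-TZVP//B3LYP-D3(BJ)/def2-SVP in the gas phase that comes to 22.0 kcal/mol. A separate treatment of the low modes gives a barrier in free energy (low modes after Grimme, 1 atm) above the separated molecules at ωB97M-V/def2-TZVP//B3LYP-D3(BJ)/def2-SVP in the gas phase that comes to 22.6 kcal/mol. Each free energy is tied to a reference state. The standard state of a free energy names the pressure or concentration at which each species is taken to be present, and for a dissolved species that is a fixed concentration. On the concentration scale, the step has a barrier in free energy (harmonic, 1 M) above the separated molecules at ωB97M-V/def2-TZVP//B3LYP-D3(BJ)/def2-SVP in the gas phase that comes to 20.1 kcal/mol. The low-mode treatment on that scale gives a barrier in free energy (low modes after Grimme, 1 M) above the separated molecules at ωB97M-V/def2-TZVP//B3LYP-D3(BJ)/def2-SVP in the gas phase that comes to 20.7 kcal/mol.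

The count can also start from the complex that the two molecules form at the reactant end of the path, and from that minimum the step has a barrier in electronic energy above the complex of the two partners at ωB97M-V/def2-TZVP//B3LYP-D3(BJ)/def2-SVP in the gas phase that comes to 15.2 kcal/mol. The same starting point gives a barrier in free energy (harmonic, 1 atm) above the complex of the two partners at ωB97M-V/def2-TZVP//B3LYP-D3(BJ)/def2-SVP in the gas phase that comes to 17.4 kcal/mol. How far apart do the two zeros lie? Counted from the complex of the two partners the barrier in electronic energy at B3LYP-D3(BJ)/def2-SVP in the gas phase is 11.1 kcal/mol higher than counted from the separated molecules. The depth of the complex is no sharp number here: in a double-zeta basis close partners borrow each other's basis functions, and that lowers both the complex and the transition state by a few kcal/mol against the separated molecules.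

Where does the step lead? The path ends at `CN1C(C(F)(F)F)=CN(C(=O)C(F)(F)F)N1C`, with the five ring atoms joined. The step shows a -53.3 kcal/mol reaction energy in electronic energy between the minima at the two ends of the path at B3LYP-D3(BJ)/def2-SVP in the gas phase. The step has a -52.7 kcal/mol reaction energy in electronic energy between the minima at the two ends of the path at ωB97M-V/def2-TZVP//B3LYP-D3(BJ)/def2-SVP in the gas phase.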